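`[CH:6]#[N+:8][CH2-:3].CC(C)(C)[C:5]#[CH:4]>>CC(C)(C)[C:5]1=[CH:4][CH:6]=[N:8][CH2:3]1`

`[CH:6]#[N+:8][CH2-:3].COC[C:5]#[CH:4]>>COC[C:5]1=[CH:4][CH:6]=[N:8][CH2:3]1`

Read from left to right, both reactions drawn here are of one class: each is a 1,3-dipolar cycloaddition of a nitrile ylide to an alkyne.

The nitrile ylide stays the same in the tert-butyl member and the methoxymethyl member: a three-atom chain running from C6, which carries one hydrogen, through N8, with its formal plus charge, to the methylene carbon C3, with its formal minus charge. C6 and N8 are joined by a triple bond. The partner in each case is a terminal alkyne, with a hydrogen on C4 and the substituent on C5. Two new bonds form in each member: C6-C4 and C3-C5. Nothing breaks as drawn, though the C4-C5 triple bond ends up as a double bond, and so does the carbon-nitrogen triple bond of the ylide. The one group that changes sits directly on C5, an atom of the new C3-C5 bond: tert-butyl in the tert-butyl member, methoxymethyl in the methoxymethyl member. Each product is a five-membered ring of four carbons and one nitrogen, with two double bonds and that group on a ring carbon.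

A gap is called only where it is larger than 1.0 kcal/mol; both media use one set of geometries, optimised in the gas phase; for either member a barrier is the height above the separated molecules; the barriers are given in electronic energy, all of them at B3LYP-D3(BJ)/def2-SVP.

The barriers in the gas phase are 8.9 kcal/mol for the tert-butyl member and 5.4 kcal/mol for the methoxymethyl member; the gap is 3.5 kcal/mol, and the lower barrier is the methoxymethyl member's.

The tert-butyl member's barrier stands at 11.0 kcal/mol and the methoxymethyl member's at 7.1 kcal/mol in a conductor-like polarizable continuum model of acetonitrile, a gap of 3.9 kcal/mol with the methoxymethyl member as the lower.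

The tert-butyl member's barrier moves by +2.1 kcal/mol from the gas phase to the conductor-like model of acetonitrile, the methoxymethyl member's by +1.7 kcal/mol; with its sign, as the methoxymethyl member's barrier less the tert-butyl member's, the gap reads -3.5 kcal/mol and then -3.9 kcal/mol: a move of 0.4 kcal/mol.

Across 242 counted pairs of 245 reactions in this class, the median size of a barrier's move is 1.8 kcal/mol, that of a gap's move 0.4 kcal/mol; 0.8 kcal/mol or less is the move of eight gaps in ten; where the gap is called in the gas phase, in 167 pairs, the order holds in the conductor-like model of acetonitrile in 154, turns in none and is too close to call in 13; this pair is one of those counted.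

Should a further pair of this class come up, the gap in the conductor-like model of acetonitrile is estimated as the gap in the gas phase, plus or minus 0.8 kcal/mol in eight cases of ten; against a gap's 0.4 kcal/mol, a barrier's own median move is 1.8 kcal/mol: twice as much or more; these numbers leave aside how near the continuum model comes to the truth.

This pair's gap moves by 0.4 kcal/mol, within the allowance of 0.8 kcal/mol; the methoxymethyl member has the lower barrier in the gas phase and in the conductor-like model of acetonitrile alike: the order holds.

How often such an estimate holds was counted on some computed cases of the class; for further cases it may hold less often.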